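In `COC(=O)c1ccc([C:1](=[O:6])/[CH:9]=[C:8](/C)[O:2][CH:3]=O)cc1>>COC(=O)c1ccc(/[C:1]([O:6][CH:3]=O)=[CH:9]/[C:8](C)=[O:2])cc1`, one bond has to be made and one broken: O6-C3 forms and O2-C3 breaks. What else has to be known before any energy makes sense? C3 is the formyl carbon, and it starts on O2, the oxygen on C8, and ends on O6, the oxygen on C1. C1 carries the benzene ring with its ester group, and C8 carries the methyl group. The drawn structures settle the remaining bonds of the chain: O6-C1 drops to a single bond, C1-C9 rises to a double bond, C9-C8 drops to a single bond and C8-O2 rises to a double bond. The step drawn here, read from left to right, is a 1,5-shift of an acyl group between the two oxygens of an enol ester of a 1,3-dicarbonyl compound.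

Drawings give no energies, so the sceptic's questions stay open. How high is the saddle point? What does each choice of level do to that height? Which sign does the reaction energy take? The saddle point and the minima on both sides were optimised at B3LYP-D3(BJ)/def2-SVP, and every other level here is a single point on those geometries. For the energies, the level is B3LYP-D3(BJ)/def2-SVP in the gas phase and the energies are given in electronic energy, unless something else is named; a barrier is counted from the reactant at its lowest located minimum.

Take one functional in two basis sets, and begin with the shifts: set against B3LYP-D3(BJ)/def2-SVP, M06-2X/6-311+G(d,p)//B3LYP-D3(BJ)/def2-SVP raises the barrier, counted from the reactant at its lowest located minimum, by 3.1 kcal/mol, both in electronic energy in the gas phase. With the other basis set, set against B3LYP-D3(BJ)/def2-SVP, M06-2X/6-31G(d)//B3LYP-D3(BJ)/def2-SVP raises the barrier, counted from the reactant at its lowest located minimum, by 3.3 kcal/mol, both in electronic energy in the gas phase. Does every level shift the barrier the same way? The next single point answers for itself: set against B3LYP-D3(BJ)/def2-SVP, PBE0-D3(BJ)/def2-TZVP//B3LYP-D3(BJ)/def2-SVP lowers the barrier, counted from the reactant at its lowest located minimum, by 1.7 kcal/mol, both in electronic energy in the gas phase. Two levels remain to be checked. For the first of them, set against B3LYP-D3(BJ)/def2-SVP, ωB97M-V/def2-TZVP//B3LYP-D3(BJ)/def2-SVP raises the barrier, counted from the reactant at its lowest located minimum, by 1.4 kcal/mol, both in electronic energy in the gas phase. For the second, set against B3LYP-D3(BJ)/def2-SVP, ωB97X-D/6-311+G(d,p)//B3LYP-D3(BJ)/def2-SVP raises the barrier, counted from the reactant at its lowest located minimum, by 1.7 kcal/mol, both in electronic energy in the gas phase.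

A shift alone leaves the reader without the height itself, so here are the barriers, level by level, in the same order: the barrier in electronic energy above the reactant at its lowest located minimum in the gas phase, always with the saddle point and the minima on both sides as optimised at B3LYP-D3(BJ)/def2-SVP, comes to 10.3 kcal/mol at B3LYP-D3(BJ)/def2-SVP, 13.4 kcal/mol at M06-2X/6-311+G(d,p), 13.6 kcal/mol at M06-2X/6-31G(d), 8.6 kcal/mol at PBE0-D3(BJ)/def2-TZVP, 11.7 kcal/mol at ωB97M-V/def2-TZVP and 12.0 kcal/mol at ωB97X-D/6-311+G(d,p).

What remains is the balance between the two sides of the step, each taken as its own relaxed minimum. The geometry's own level has a reaction energy in electronic energy between the separate, relaxed molecules of the two sides at B3LYP-D3(BJ)/def2-SVP in the gas phase that comes to 0.1 kcal/mol. The two basis sets of the one functional give a reaction energy in electronic energy between the separate, relaxed molecules of the two sides at M06-2X/6-311+G(d,p)//B3LYP-D3(BJ)/def2-SVP in the gas phase that comes to 0.2 kcal/mol and a reaction energy in electronic energy between the separate, relaxed molecules of the two sides at M06-2X/6-31G(d)//B3LYP-D3(BJ)/def2-SVP in the gas phase that comes to 0.4 kcal/mol. The next single point has a reaction energy in electronic energy between the separate, relaxed molecules of the two sides at PBE0-D3(BJ)/def2-TZVP//B3LYP-D3(BJ)/def2-SVP in the gas phase that comes to -0.1 kcal/mol. The remaining two have a reaction energy in electronic energy between the separate, relaxed molecules of the two sides at ωB97M-V/def2-TZVP//B3LYP-D3(BJ)/def2-SVP in the gas phase that comes to 0.4 kcal/mol and a reaction energy in electronic energy between the separate, relaxed molecules of the two sides at ωB97X-D/6-311+G(d,p)//B3LYP-D3(BJ)/def2-SVP in the gas phase that comes to 0.4 kcal/mol.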